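Bonds to make and break, read off `C1C[C:8](=[O+:9][O-:7])C1.CCC(C)(C)[SH:5]>>CCC(C)(C)[S:5][C:8]1([O:9][OH:7])CCC1`: C8-S5 and O7-H5 have to be made, S5-H5 has to be broken.

As drawn, from left to right, this step is an addition of the S-H bond of a single thiol molecule across a carbonyl oxide, computed in the gas phase.

Left-hand molecule first, for my own reference: `[O-:7][O+:9]=[C:8]1CCC1`, a carbonyl oxide built on a four-membered carbon ring. C8 is the ring carbon with two methylene neighbours and a double bond to O9; O9 carries the formal plus charge and a single bond to O7, and O7, the terminal oxygen, carries the formal minus charge. The thiol, `CCC(C)(C)[SH:5]`, has S5 bound to H5 and to a carbon bearing two methyl groups and an ethyl group. The right-hand side, `CCC(C)(C)[S:5][C:8]1([O:9][OH:7])CCC1`, is one neutral molecule, and both formal charges are gone. C8-O9 drops to a single bond, and C8 carries S5 and O9 as its two substituents outside the ring. H5 passes from S5 to O7, which leaves a hydroperoxy group on C8. S5 is now bound to two carbons: C8 and the one with the methyl and ethyl groups.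

The two levels differ in how the energy is computed, not in the structures: the geometries are those of B3LYP-D3(BJ)/def2-SVP; the energies are electronic, in the gas phase; reaction energies are differences between the separate, relaxed molecules of the two sides. This step's reaction energy reads -38.3 kcal/mol at B3LYP/def2-SVP and -47.1 kcal/mol at B3LYP-D3(BJ)/def2-SVP, a shift of -8.8 kcal/mol. Among the 92 steps counted for this class, the shift has its median at -8.5 kcal/mol; -9.9 kcal/mol to -7.4 kcal/mol holds eight of ten; among those counted, this step lies inside that span. With a further step of this class in hand, its reaction energy at B3LYP/def2-SVP less 8.5 kcal/mol stands for the one at B3LYP-D3(BJ)/def2-SVP; 1.4 kcal/mol is the margin, that span's farthest reach from its median; such a margin covers the move from one level to the other and says nothing of the error left at the second. For this step the rule yields -38.3 kcal/mol less 8.5 kcal/mol, that is -46.8 kcal/mol, where B3LYP-D3(BJ)/def2-SVP gives -47.1 kcal/mol; the difference, 0.3 kcal/mol, is inside the margin; without the median shift the two values lie 8.8 kcal/mol apart.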